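Let's take the step exactly as it is drawn, and keep your eye on the labels: `COc1ccc([C:8]#[N+:6][CH2-:1])cc1.FC(F)(F)[C:9]#[N:5]>>COc1ccc([C:8]2=[N:6][CH2:1][N:5]=[C:9]2C(F)(F)F)cc1`. The step drawn here, read from left to right, is a 1,3-dipolar cycloaddition of a nitrile ylide to a cyano group.

What sits at the reacting atoms? Start with the ylide, `[CH2-:1][N+:6]#[C:8]c1ccc(OC)cc1`. At C8 you find a benzene ring with a methoxy group on the opposite ring position, and C8 is triple-bonded to N6, which carries the formal positive charge. C1, at the other end of the ylide, is a methylene end with the formal negative charge. Now the partner, `[N:5]#[C:9]C(F)(F)F`. Its cyano group has C9 and N5 joined by a triple bond, and a trifluoromethyl group stands on C9, while N5 is the terminal atom.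

What do you find on the product side? There is one molecule, `COc1ccc(C2=NCN=C2C(F)(F)F)cc1`, and it carries no formal charges. It contains a five-membered ring.

Which bonds are new? Two bonds form. C8-C9 forms between the carbon bearing the aryl group and the carbon bearing the trifluoromethyl group. C1-N5 forms between the methylene end and the cyano nitrogen, and this leaves C1 between two nitrogen atoms.

And which bonds are gone? None breaks as drawn. C9-N5 is drawn triple on the left and double on the right. The triple bond of the ylide is also drawn double in the product, inside the ring.

Both reaction energies are differences between the separate, relaxed molecules of the two sides, product side less reactant side; throughout this class two molecules become one; a single level serves throughout, B3LYP-D3(BJ)/def2-SVP in the gas phase, for geometries and harmonic frequencies too; each species counts as an ideal gas at 1 atm, 298.15 K. The correction of this step is +18.8 kcal/mol: its reaction energy is -70.4 kcal/mol in electronic energy and -51.6 kcal/mol in free energy. By itself the entropy term is +14.9 kcal/mol: of two molecules' translation and rotation only one molecule's is left in the product; the remaining +3.9 kcal/mol of the correction comes from zero-point energy and thermal enthalpy. Class aside, over 22,021 computed steps in which two molecules become one, none larger than 28 non-hydrogen atoms, around a median of +18.1 kcal/mol, four in five of the corrections lie from +16.1 kcal/mol to +19.7 kcal/mol; for a similar step of a class not counted here: add 18.1 kcal/mol to its electronic reaction energy; margin 2.0 kcal/mol. That count is mostly of cycloadditions, though, and a whole class of any kind can lie outside its margin, often at about 15 kcal/mol. Narrowed to this class (39 counted steps) the median correction is +18.8 kcal/mol and four in five fall between +18.3 kcal/mol and +19.8 kcal/mol; this step's own correction lies inside that range. The finer rule puts the reaction energy in free energy of a further step of the class at its electronic reaction energy plus 18.8 kcal/mol, margin 1.0 kcal/mol, as far as that range reaches from the median; the margins told here describe the correction's spread, not the reaction energy's accuracy. This step by the coarser rule: -52.3 kcal/mol, against -51.6 kcal/mol from the calculation, a gap of 0.7 kcal/mol, inside that rule's margin of 2.0 kcal/mol. The class's rule on this step: -70.4 kcal/mol plus 18.8 kcal/mol gives -51.6 kcal/mol, which is the computed value to the tenth; of the two the class's rule lands nearer.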